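`CC[S@@:2]([CH2:4][CH3:7])=[N:5]S(=O)(=O)c1cccnc1`

H7-N5 has to be made, and H7-C7 and C4-S2 have to be broken, in this reaction: `CC[S@@:2]([CH2:4][CH3:7])=[N:5]S(=O)(=O)c1cccnc1>>[CH2:7]=[CH2:4].CC[S:2][NH:5]S(=O)(=O)c1cccnc1`. As drawn, from left to right, this step is a syn elimination of a sulfilimine over five centres, the nitrogen taking the beta hydrogen, giving an alkene and a sulfenamide. The reactant is a single molecule with the sulfur S2 at its centre. S2 carries two ethyl groups, and one of them has labelled carbons: C4 is its methylene carbon, bonded to S2, and C7 is its methyl carbon, bearing H7 and two other hydrogens. The drawing gives S2 a double bond to N5, and N5 holds no hydrogen. The second partner of N5 is a sulfonyl sulfur with two oxygens, and that sulfur is joined to a pyridine ring at the ring carbon next but one to the ring nitrogen. H7 passes from C7 to N5, and C4 leaves S2. C7-C4, a single bond in the reactant, rises to a double bond, and these two carbons depart as ethene, each with two hydrogens. In the other product, S2 holds the remaining ethyl group and a single bond to N5, and N5 holds S2, the former H7 and the sulfonyl sulfur. Barriers are heights above the reactant at its lowest located minimum; the structures are the gas-phase ones throughout, and a solvent model is laid on them in single-point calculations; every barrier here is an electronic energy at B3LYP-D3(BJ)/def2-SVP. This step's barrier stands at 23.7 kcal/mol in the gas phase and at 25.9 kcal/mol in a conductor-like polarizable continuum model of toluene; that makes a shift of +2.2 kcal/mol. Across the 75 steps counted in this class, the median shift of the barrier is +1.7 kcal/mol; eight of ten lie between +0.7 kcal/mol and +2.5 kcal/mol; this step belongs to those counted and lies within that span. Turning to a further step of this class, the barrier in the gas phase plus 1.7 kcal/mol serves as the estimate of the one in the conductor-like model of toluene, plus or minus 1.0 kcal/mol, the span's greatest distance from the median; the margin takes up the spread of the shift: how near a continuum model comes to a real solvent is another matter; with 1.0 kcal/mol of margin on 1.7 kcal/mol, eight cases of ten share the sign of the shift, while its size runs from +0.7 kcal/mol to +2.5 kcal/mol. On the present step 23.7 kcal/mol plus 1.7 kcal/mol comes out at 25.4 kcal/mol; computed in the conductor-like model of toluene, the barrier is 25.9 kcal/mol, a distance of 0.5 kcal/mol, inside the margin; without the 1.7 kcal/mol of the rule the gap is 2.2 kcal/mol. With the geometries unchanged, a better level, ωB97M-V/def2-TZVP, gives this step a gas-phase barrier of 35.4 kcal/mol.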